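Every ring and every bond stays in place across this step, and we draw the start and the end alike: `c1c(ccc(c1F)Oc1[cH:7][c:3](ncc1)[NH:6][C:2](=[O:5])[CH2:4]O)Nc1nccc2[nH]cc(c(c12)=O)-c1ccc(cc1)F`. What happens here is a turn about the carbon-nitrogen bond of an N-aryl amide. We see a fused pair of rings bearing a ketone and a fluorophenyl group, then an amine link to a fluorinated benzene ring, and then an ether oxygen leading to a pyridine ring. Behind both geometries and energies stands OrbMol v2 (a neural network potential). On that pyridine ring, C3 sits beside the ring nitrogen and also bonds to C7. C3 carries N6, N6 carries H6 and C2, and C2 carries O5 and C4, a methylene bearing a hydroxyl group. The turn about C2-N6 swings the pyridine ring and H6 past the carbonyl, and the drawing leaves us with questions. Which group faces O5 at each end, and where do they sit midway? Does N6 stay flat as it turns? What happens to the bonds around C2?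

C3 and H6 trade places: C3 is on the side of O5 at the outset, H6 at the finish. At the top C3 and H6 straddle the carbonyl plane and lean toward O5. The torsion O5-C2-N6-H6 reads 69° at the top, against about 180° at the outset and about 10° at the finish. The dihedral angle O5-C2-N6-C3 is about 0° at the outset, -64° at the top and about 170° at the finish. The sum of the three bond angles at N6 goes from 360° at the outset to about 345° at the top and to 358° at the finish. At the outset the departure from flat about N6-C3 is about 0°, at the top about 30°, at the finish about 35°. At the top C2-N6 is 1.43 Å; it is 1.36 Å at the outset and 1.37 Å at the finish. C2-O5 measures 1.20 Å at the top, against 1.22 Å at the outset and 1.22 Å at the finish. C2-C4 runs from 1.52 Å through 1.50 Å at the top to 1.52 Å. The potential stands in for ωB97M-V/def2-TZVPD. What does the turn cost us, and where does it leave us? Gas-phase electronic energy is meant, counted from the first minimum. We read a climb of 16.1 kcal/mol to the saddle point. The path started from one initial conformer. The end lies 3.1 kcal/mol above the start. We also read a return barrier of 13.0 kcal/mol. Only one of the two ways over the top was calculated.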